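`C/[N+:8]([CH2-:1])=[CH:7]\c1ccc(F)cc1.C[C:2]#[CH:6]>>C[N:8]1[CH2:1][C:2](C)=[CH:6][C@H:7]1c1ccc(F)cc1`

`C/[N+:8]([CH2-:1])=[CH:7]\c1ccc([N+](=O)[O-])cc1.C[C:2]#[CH:6]>>C[N:8]1[CH2:1][C:2](C)=[CH:6][C@H:7]1c1ccc([N+](=O)[O-])cc1`

The two reactions shown share their class: either one, taken from left to right as drawn, is a 1,3-dipolar cycloaddition of an azomethine ylide to an alkyne.

The 4-fluorophenyl member and the 4-nitrophenyl member share one partner on the left-hand side, the alkyne propyne, in which C2 bears the methyl group, C6 bears a hydrogen, and C6-C2 is a triple bond. The other partner on the left-hand side is an open chain of three atoms, C1, N8 and C7. C1 is a methylene end with a formal negative charge, N8 carries a methyl group and a formal positive charge, and C7 is double-bonded to N8 and bears one hydrogen and an aryl group. The right-hand side of each reaction holds a single neutral molecule, a five-membered ring of one nitrogen and four carbons, running N8, C1, C2, C6, C7 and back to N8. Two bonds form, C7-C6 and C1-C2, joining the two ends of the chain to the two alkyne carbons. No bond is gone on the right-hand side: C7-N8 drops to a single bond, and C6-C2 is a double bond there. The formal charges on C1 and N8 are absent from the ring. The one group changed is the aryl group, 4-fluorophenyl in the 4-fluorophenyl member and 4-nitrophenyl in the 4-nitrophenyl member. On each side it sits on C7, an atom whose bonds change. The fluorine atom or the nitro group stands at the far end of that benzene ring, further off from C7.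

Lower means more negative or less positive, and a lower member is named only where the two differ by more than 1.0 kcal/mol; a reaction energy is, for both members, the difference between the separate, relaxed molecules of the two sides, left-hand side subtracted from right-hand side; the same structures, those optimised at B3LYP-D3(BJ)/def2-SVP, are used at both levels; only the level changes; the reaction energies stay electronic and in the gas phase.

At B3LYP-D3(BJ)/def2-SVP the 4-fluorophenyl member shows a reaction energy of -83.3 kcal/mol, the 4-nitrophenyl member one of -79.3 kcal/mol: the 4-fluorophenyl member is lower in reaction energy by 4.0 kcal/mol.

For the reaction energy at B3LYP-D3(BJ)/def2-TZVP the calculation returns -76.4 kcal/mol for the 4-fluorophenyl member and -72.2 kcal/mol for the 4-nitrophenyl member, so that the 4-fluorophenyl member lies 4.2 kcal/mol lower.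

Subtracting the 4-fluorophenyl member's reaction energy from the 4-nitrophenyl member's gives the energy of a formal exchange: the 4-nitrophenyl member's reaction forwards, the 4-fluorophenyl member's backwards.

The step from B3LYP-D3(BJ)/def2-SVP to B3LYP-D3(BJ)/def2-TZVP changes the reaction energy of the 4-fluorophenyl member by +6.9 kcal/mol and that of the 4-nitrophenyl member by +7.1 kcal/mol; the difference between the two changes by 0.2 kcal/mol, from +4.0 kcal/mol to +4.2 kcal/mol.

In this class, where 876 pairs of 582 reactions are counted, the median shift of a reaction energy is 7.4 kcal/mol in size, the median change of a difference 0.4 kcal/mol; eight in ten differences change by 0.9 kcal/mol or less; a lower member can be named at B3LYP-D3(BJ)/def2-SVP in 763 pairs: at B3LYP-D3(BJ)/def2-TZVP the same member is lower in 738, the other in none, and the call is too close in 25; this pair is one of the pairs counted for the class.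

For a pair of the class that was not counted, the difference at B3LYP-D3(BJ)/def2-TZVP can be put equal to the one at B3LYP-D3(BJ)/def2-SVP, a rule that is off by 0.9 kcal/mol or less eight times out of ten; in 738 of the 763 ranked pairs the lower member stays the same; for a single reaction energy the median shift is 7.4 kcal/mol: at least twice a difference's 0.4 kcal/mol; what is measured is the change of level, not the error of either level.

This pair's own difference changes by 0.2 kcal/mol between the two settings, within the rule's 0.9 kcal/mol; the ranking is the same both times: the 4-fluorophenyl member lies lower at B3LYP-D3(BJ)/def2-SVP and at B3LYP-D3(BJ)/def2-TZVP.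

How often such an estimate holds was counted on some computed cases of the class; for further cases it may hold less often.

The reaction energies are better taken from ωB97M-V/def2-TZVP, which on the same geometries gives -88.5 kcal/mol for the 4-fluorophenyl member and -85.9 kcal/mol for the 4-nitrophenyl member.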